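Look at the two reactants side by side before anything else. The amino member is `C[C:4](N)([N:2]=O)[CH2:1][CH3:6]`, the hydrogen member `C[CH:4]([N:2]=O)[CH2:1][CH3:6]`. In both, C4 carries a methyl group, the nitroso nitrogen N2 and the methylene carbon C1, and C1 carries the methyl carbon C6. What differs? Only the fourth group on C4: an amino group in one, a hydrogen in the other. Written out for the amino member, the step is `C[C:4](N)([N:2]=O)[CH2:1][CH3:6]>>C[C:4](N)=[CH2:1].O=[N:2][CH3:6]`.

Which bonds change? C6-N2 forms, C1-C6 breaks, C4-N2 breaks, and C4-C1 rises to a double bond. The four atoms C6, C1, C4 and N2 make up a ring of four at the transition state. You see where the varied group sits: directly on C4, an atom that gives up its bond to N2.

What would you expect from that alone? The forecaster reasoned that a nitrogen lone pair on C4 would weaken the bond to the nitroso nitrogen in the reactant. It reasoned that the same lone pair could steady any positive character on C4 as the nitroso group departs. It also expected the new double bond to gain from conjugation with the amino nitrogen, and it thought that a hydrogen would offer none of this help. The forecaster judged that the nitroso nitrogen and the migrating methyl group would cancel between the members.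

Now for the energies, and a word on convention: barriers are counted from the reactant as the data set optimised it on its own; unless something else is named they are given in electronic energy, in the gas phase, at B3LYP-D3/TZVP. The energies are the RGD1 data set's own, at B3LYP-D3/TZVP; the set assigned each saddle point to its reaction with a trained classifier and reports no path followed from any of them at a DFT level; bond orders and charges are ours, at B3LYP-D3(BJ)/def2-SVP on the data set's geometries. The calculation gives this for the pair: the barrier in electronic energy at B3LYP-D3/TZVP in the gas phase (above the reactant as the data set optimised it on its own) of the amino member lies 1.5 kcal/mol below that of the hydrogen member. On which member has the advantage: the blind forecast that the amino member would have the lower barrier holds: the barrier in electronic energy at B3LYP-D3/TZVP in the gas phase (above the reactant as the data set optimised it on its own) for the amino member, 64.4 kcal/mol, is lower than that for the hydrogen member, 65.9 kcal/mol. On the size of the gap: the blind forecast of 6.0 kcal/mol for the gap by which the amino member would lie below the other, both barriers taken in electronic energy at B3LYP-D3/TZVP in the gas phase (above the reactant as the data set optimised it on its own), came out 4.5 kcal/mol too large.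

Where do the two steps come out? The calculation finds that the reaction energy in electronic energy at B3LYP-D3/TZVP in the gas phase (between the molecules of the two sides, each as the data set optimised it on its own) for the amino member, 22.2 kcal/mol, is lower than that for the hydrogen member, 24.1 kcal/mol.

Now turn to the saddle points. The varied group stands on C4. The bond to ask about next is C4-N2, and the calculation finds that C4-N2 at the transition state of the amino member, 1.94 Å, is longer than that bond at the transition state of the hydrogen member, 1.69 Å. Then the bond that the methyl group makes: C6-N2 at the transition state of the amino member, 2.12 Å, is longer than that bond at the transition state of the hydrogen member, 2.02 Å. And the one it gives up: C1-C6 at the transition state of the amino member, 2.25 Å, is shorter than that bond at the transition state of the hydrogen member, 2.30 Å.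

How far have the bonds changed? A note on the measure: the bond orders are of Wiberg's kind, in the IAO basis, at B3LYP-D3(BJ)/def2-SVP on the data set's geometries. By that measure the mean share of their change in bond order that the three forming and breaking bonds have made at the transition state of the hydrogen member, 47%, and that at the transition state of the amino member, 52%, are about the same, and the transition state is central in both members. Within the hydrogen member the calculation finds that at the transition state of the hydrogen member, C6-N2 is further along than C4-N2, and that at the transition state of the hydrogen member, C1-C6 is further along than C4-N2. How evenly do the bonds change? By the calculation, the synchronicity at the transition state of the amino member, 0.91, is larger than that at the transition state of the hydrogen member, 0.81.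

Which distance at the transition state goes with the barrier in this pair?

In this pair the lower barrier in electronic energy at B3LYP-D3/TZVP in the gas phase goes with the longer C4-N2 distance at the transition state.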